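`C[S:3](C)=O.COc1ccc([C:4](=[O:8])[O:5][OH:6])cc1`

Question: what do the bonds of this step do, how does its barrier come out in two kinds of calculation on one set of geometries, and what is to be allowed for on a next step of its class? S3 of `CS(C)=O` bears two methyl groups and one doubly bonded oxygen. In `COc1ccc([C:4](=[O:8])[O:5][OH:6])cc1` a benzene ring bears a methoxy group and, para to it, the carbonyl carbon C4. C4 carries the doubly bonded O8 and the single-bonded O5; O5 is joined by a single bond to O6, and O6 bears H6. H6, O6, O5, C4 and O8 make an open chain of five atoms, with H6 at one end and O8 at the other. The reaction as drawn is `C[S:3](C)=O.COc1ccc([C:4](=[O:8])[O:5][OH:6])cc1>>C[S:3](C)(=O)=[O:6].COc1ccc([C:4]([OH:8])=[O:5])cc1`. As drawn, from left to right, this step is an oxidation of a sulfoxide to a sulfone by a peracid. The barrier is computed for the neutral sulfoxide and the neutral peracid in the gas phase, so it gives no rate, and this step alone does not show how a sulfoxide compares with its sulfide. S3 is the atom that receives O6: S3-O6 forms and O6-O5 breaks. The hydrogen changes partner as well: O6-H6 breaks and H6-O8 forms. At C4 the two oxygens trade roles: O5-C4 rises to a double bond and C4-O8 drops to a single bond. New in `C[S:3](C)(=O)=[O:6]` is a second doubly bonded oxygen on S3, namely O6. New in `COc1ccc([C:4](=[O:5])[OH:8])cc1` is the carboxylic acid group, in which C4 bears O5 as its doubly bonded oxygen and O8 as a hydroxyl oxygen carrying the former H6. Gas phase, electronic energies, barriers from the separated molecules; the geometries come from B3LYP-D3(BJ)/def2-SVP. The barrier of this step: 6.2 kcal/mol at B3LYP-D3(BJ)/def2-SVP; 17.3 kcal/mol at ωB97M-V/def2-TZVP; the move, +11.1 kcal/mol. In its class, 44 steps computed alike, the same change comes to +11.9 kcal/mol in the median and to between +11.0 kcal/mol and +13.0 kcal/mol in eight of ten: this step lies inside that span. With the median of the class added, the barrier at B3LYP-D3(BJ)/def2-SVP met the one at ωB97M-V/def2-TZVP within 1.1 kcal/mol in eight of ten or more of the counted steps; the same sum and allowance serve for a next step computed alike. Left as it stands, this step's 6.2 kcal/mol at B3LYP-D3(BJ)/def2-SVP lies 11.1 kcal/mol from its barrier at ωB97M-V/def2-TZVP; once the median is added the distance is 0.8 kcal/mol (the sum: 18.1 kcal/mol): within the allowance. The 44 steps counted include this step.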